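The forecaster could see the drawn structures of this step and the bonds that change in it, and it could see no number of the calculation. The step as drawn is `C[C:4]([O:1][C@H:6](Oc1ccccc1)[CH:5]=[CH2:7])=[CH2:9]>>C[C:4](=[O:1])[CH2:9][CH2:7]/[CH:5]=[CH:6]\Oc1ccccc1`. The step drawn here, read from left to right, is a Claisen-type [3,3]-sigmatropic rearrangement of an allyl vinyl or allyl aryl ether, sulfide or amine. In the reactant, O1 links C4 to C6; C4 also carries a methyl group, and C6 also carries a phenoxy group. C9-C7 forms and O1-C6 breaks. C4-O1 and C6-C5 each rise to a double bond, while C9-C4 and C5-C7 each drop to a single bond. The atoms C9, C4, O1, C6, C5 and C7 make up the ring of the step. On this path, its six atoms lie at the saddle point roughly as in the boat form of cyclohexane, not as in its chair form.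

From the structures alone, one would expect two substituents to matter. The methyl group on C4 should stabilise the developing carbonyl character at C4, and it should lower the barrier modestly. The phenoxy group on C6 was thought to matter more. The forecaster reasoned that C6 would acquire partial positive character as O1-C6 lengthened, and that a lone pair on the phenoxy oxygen could delocalize it. The forecaster expected a looser transition state from this, with O1-C6 elongated and C9-C7 correspondingly long and less developed. The same group should also pull the barrier down relative to the parent system. The forecaster expected a penalty from eclipsing and from the flagpole interaction of the central atoms C4 and C5 in the boat arrangement. The loss of entropy in forming a cyclic array should add to the barrier as well. The forecaster expected one figure for the free energy of activation from a parent-type barrier and these terms. It expected both changing bonds to sit far from their final values at the saddle point. The forecaster judged the making and the breaking to be both roughly half advanced, and it concluded that the transition state would be central.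

Now the energy of the step. The level is ωB97M-V/def2-TZVP//B3LYP-D3(BJ)/def2-SVP in the gas phase, the energies are given in free energy (harmonic, 1 atm) and a barrier is counted from the minimum at the reactant end of the path, unless something else is named. For the passage over the saddle point, the calculation gives a 31.3 kcal/mol barrier at ωB97M-V/def2-TZVP//B3LYP-D3(BJ)/def2-SVP in the gas phase, in free energy (harmonic, 1 atm), above the minimum at the reactant end of the path. The blind forecast of 30.0 kcal/mol for the barrier in free energy (harmonic, 1 atm) above the minimum at the reactant end of the path at ωB97M-V/def2-TZVP//B3LYP-D3(BJ)/def2-SVP in the gas phase came out 1.3 kcal/mol too low, which counts as a hit. The step as a whole comes with a reaction energy of -17.3 kcal/mol at ωB97M-V/def2-TZVP//B3LYP-D3(BJ)/def2-SVP in the gas phase, in free energy (harmonic, 1 atm), between the minima at the two ends of the path.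

The saddle point itself has a single imaginary frequency of 360i cm-1, and the path runs in one stage. C9-C7 makes up 52% of the stretching of the two forming and breaking bonds in the imaginary mode, and O1-C6 makes up 48% of the stretching of the two forming and breaking bonds in the imaginary mode.

Next come the geometries. For the bond that breaks, the calculation pairs an O1-C6 distance of 1.41 Å at the reactant end of the path with an O1-C6 distance of 2.01 Å at the transition state. The forecast of 2.20 Å for O1-C6 came out 0.19 Å too long. For the bond that forms, the optimised structures pair a C9-C7 distance of 1.55 Å at the product end of the path with a C9-C7 distance of 2.48 Å at the transition state. The forecast of 2.30 Å for C9-C7 came out 0.18 Å too short.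

The remaining question is how far the electrons have moved between the bonds. The bond orders are of Wiberg's kind, in the IAO basis and the charges are IAO charges, at B3LYP-D3(BJ)/def2-SVP. The two bonds that form and break carry a bond order of 0.26 for C9-C7 at the transition state and a bond order of 0.33 for O1-C6. Around the ring, the saddle point shows a bond order of 1.50 for C9-C4 and a bond order of 1.58 for C5-C7. Beside them stand a bond order of 1.36 for C4-O1 and a bond order of 1.31 for C6-C5. C9-C7 has covered 27% of the way to its product bond order, and O1-C6 has covered 64% of the way to its product bond order. In bond order, the making thus falls short of the forecaster's guess that both would be roughly half advanced, and the breaking goes beyond it. The two forming and breaking bonds have made 46% of their change in bond order on average, and the calculation adds a synchronicity of 0.59 at the transition state. The blind forecast that the transition state would be central holds: the transition state is central.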